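`[O:9]([C@@H:6]1[O:10][C@H:4]([CH2:1][OH:8])[C@H:3]([OH:11])[C@H:7]([O:5][C@H]2[C@@H]([C@H]([C@H](O)[C@@H](CO)O2)O)NC(=O)C)[C@H:12]1[OH:2])[C@@H]1[C@@H](O)[C@@H]([C@H](O)O[C@H]1CO)O`

The part that moves is the central six-membered ring, read along C3-C4-O10-C6-C12-C7, in this chain of three sugar rings: `[O:9]([C@@H:6]1[O:10][C@H:4]([CH2:1][OH:8])[C@H:3]([OH:11])[C@H:7]([O:5][C@H]2[C@@H]([C@H]([C@H](O)[C@@H](CO)O2)O)NC(=O)C)[C@H:12]1[OH:2])[C@@H]1[C@@H](O)[C@@H]([C@H](O)O[C@H]1CO)O`. No bond forms or breaks: this is a tetrahydropyran ring leaving its chair. The ring oxygen O10 lies between C4 and C6, while C6 and C7 carry the two outer sugar rings through O9 and O5, and C12 between them bears the hydroxyl O2. O11 on C3 is axial, C1 on C4 is equatorial, O9 on C6 is equatorial, O2 on C12 is equatorial and O5 on C7 is equatorial in the starting chair. The neural network potential OrbMol v2 provided the energies and structures.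

The forecaster saw a chair well suited to the ring, with only one modest axial penalty, and judged that leaving it gave up much of this advantage, because a twist-boat pushed several groups into flagpole-like or pseudo-axial positions and eclipsed neighbouring bonds. The two sugar units on C6 and C7 seemed to matter most, since in the gas phase they probably held hydrogen bonds across the glycosidic links, for example from O2 to a neighbouring ring oxygen or to the amide carbonyl. Twisting the ring changed the dihedral angles between O5, O2 and O9, the forecaster reasoned, so some of these contacts had to stretch or break on the way up, and the barrier was expected to lie somewhat above that of a bare ring. Some relief seemed possible, as O11 could become pseudo-equatorial and the hydroxymethyl and hydroxyl groups could rotate into new hydrogen bonds, including one from O11 to the hydroxymethyl. The forecaster pictured a half-chair-like top to the climb and a twist-boat held up above the start, mainly by lost contacts between the residues that were only partly recovered.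

The potential imitates ωB97M-V in def2-TZVPD. From the chair the ring goes over to a twist-boat. The scale is gas-phase electronic energy, from the starting minimum. The calculated path crosses a barrier of 5.0 kcal/mol. The path was followed from a single starting conformer. The guess for the barrier, 11.0 kcal/mol, came out 6.0 kcal/mol too high. The step ends 1.7 kcal/mol above its start, which leaves 3.3 kcal/mol for the reverse step. For the end minus the start the guess stood at 6.0 kcal/mol, 4.3 kcal/mol too high. In the chair the total pucker of the ring is 0.56 Å, at the saddle point 0.54 Å, in the twist-boat 0.69 Å. H8 belongs to the hydroxyl of the hydroxymethyl on C4, and O9 is the glycosidic oxygen on C6. The distance H8···O9 moves from 4.0 Å in the chair to 2.8 Å at the saddle and to 2.0 Å in the twist-boat. Whether this chair is the lower of the two was not computed. The inverted chair lies beyond this step and was not calculated.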